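`CC(C)Oc1ccc(-[n:3]2[n:6][n:7][c:4](C)[n:2]2)cc1`

Student: How far does the barrier for this loss of nitrogen differ from one level of theory to another?

Tutor: Begin with the bonds: C4-N7 and N3-N6 are the two that break in `CC(C)Oc1ccc(-[n:3]2[n:6][n:7][c:4](C)[n:2]2)cc1>>CC(C)Oc1ccc([N-:3][N+:2]#[C:4]C)cc1.[N:7]#[N:6]`, and none forms as drawn. The step drawn here, read from left to right, is a loss of dinitrogen from a 2,5-disubstituted tetrazole to a nitrile imine. Read the left side atom by atom. The ring has five atoms: N3, N6, N7, C4 and N2. N3 bears the benzene ring with the isopropoxy group at its para position, and C4 bears the methyl group. On the right side, N6 and N7 leave as `N#N`, joined by a triple bond. The rest is `C[C:4]#[N+:2][N-:3]c1ccc(OC(C)C)cc1`: C4 and N2 are joined by a triple bond, N2 carries the positive formal charge and N3 the negative one.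

The saddle point of this step and the minima on both sides were optimised at B3LYP-D3(BJ)/def2-SVP, and every other level here is a single point on those geometries. Three questions lie open. How high is the saddle point at the geometry's own level? What does each of the other levels give for the same structures? And how far does each of those stand from the geometry's own number?

Energies are given in electronic energy at B3LYP-D3(BJ)/def2-SVP in the gas phase, unless something else is named, and a barrier is counted from the minimum at the reactant end of the path. The tetrazole has to pass a 40.1 kcal/mol barrier in electronic energy above the minimum at the reactant end of the path at B3LYP-D3(BJ)/def2-SVP in the gas phase. On the same basis set, the next single point gives a 40.0 kcal/mol barrier in electronic energy above the minimum at the reactant end of the path at B3LYP/def2-SVP//B3LYP-D3(BJ)/def2-SVP in the gas phase. A second basis set brings a 39.4 kcal/mol barrier in electronic energy above the minimum at the reactant end of the path at B3LYP-D3(BJ)/6-31G(d)//B3LYP-D3(BJ)/def2-SVP in the gas phase. The single point after that gives a 48.7 kcal/mol barrier in electronic energy above the minimum at the reactant end of the path at PBE0-D3(BJ)/def2-SVP//B3LYP-D3(BJ)/def2-SVP in the gas phase. The series closes with a 48.1 kcal/mol barrier in electronic energy above the minimum at the reactant end of the path at ωB97X-D/def2-TZVP//B3LYP-D3(BJ)/def2-SVP in the gas phase.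

Now the other end of the path, where the two products lie. The step has a reaction energy of 20.5 kcal/mol in electronic energy between the minima at the two ends of the path at B3LYP-D3(BJ)/def2-SVP in the gas phase. The next single point gives a reaction energy of 19.1 kcal/mol in electronic energy between the minima at the two ends of the path at B3LYP/def2-SVP//B3LYP-D3(BJ)/def2-SVP in the gas phase. The second basis set brings a reaction energy of 21.9 kcal/mol in electronic energy between the minima at the two ends of the path at B3LYP-D3(BJ)/6-31G(d)//B3LYP-D3(BJ)/def2-SVP in the gas phase. The remaining two entries of the series are a reaction energy of 30.6 kcal/mol in electronic energy between the minima at the two ends of the path at PBE0-D3(BJ)/def2-SVP//B3LYP-D3(BJ)/def2-SVP in the gas phase and a reaction energy of 22.9 kcal/mol in electronic energy between the minima at the two ends of the path at ωB97X-D/def2-TZVP//B3LYP-D3(BJ)/def2-SVP in the gas phase.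

That leaves the third question, and we take the barriers in the same order as before. Beginning on the shared basis set, set against B3LYP-D3(BJ)/def2-SVP, B3LYP/def2-SVP//B3LYP-D3(BJ)/def2-SVP moves the barrier, counted from the minimum at the reactant end of the path, by 0.1 kcal/mol, which counts as about the same, both in electronic energy in the gas phase. With the second basis set, set against B3LYP-D3(BJ)/def2-SVP, B3LYP-D3(BJ)/6-31G(d)//B3LYP-D3(BJ)/def2-SVP moves the barrier, counted from the minimum at the reactant end of the path, by 0.8 kcal/mol, which counts as about the same, both in electronic energy in the gas phase. For the next single point, set against B3LYP-D3(BJ)/def2-SVP, PBE0-D3(BJ)/def2-SVP//B3LYP-D3(BJ)/def2-SVP raises the barrier, counted from the minimum at the reactant end of the path, by 8.6 kcal/mol, both in electronic energy in the gas phase. Closing the series, set against B3LYP-D3(BJ)/def2-SVP, ωB97X-D/def2-TZVP//B3LYP-D3(BJ)/def2-SVP raises the barrier, counted from the minimum at the reactant end of the path, by 8.0 kcal/mol, both in electronic energy in the gas phase.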